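`C/[CH:6]=[N+:3](/C)[O-:8].FC(F)(F)OC[C:4]#[CH:9]>>C[C@H:6]1[N:3](C)[O:8][CH:9]=[C:4]1COC(F)(F)F`

`C/[CH:6]=[N+:3](/C)[O-:8].c1coc(C[C:4]#[CH:9])n1>>C[C@H:6]1[N:3](C)[O:8][CH:9]=[C:4]1Cc1ncco1`

Each of the two reactions drawn here, read from left to right, is a 1,3-dipolar cycloaddition of a nitrone to an alkyne.

The two reactions differ at a single place: the trifluoromethoxy member carries a trifluoromethoxy group where the oxazol-2-yl member carries an oxazol-2-yl group, and every other atom is drawn alike. The nitrone is common to both. Its C6 bears a methyl group and a hydrogen and is double-bonded to N3; N3 bears a second methyl group and the formal positive charge, and O8, bonded to N3, bears the formal negative charge. The partner in each member is a terminal alkyne, with C9 as the end carbon bearing hydrogen and C4 as the inner carbon bearing a methylene group. That methylene carbon holds the changed group, through the oxygen of the trifluoromethoxy group in one member and through the ring carbon between nitrogen and oxygen of the oxazole in the other. The group thus stands next to a reacting atom, with the methylene carbon between it and C4. In each member two new bonds form, C6-C4 and O8-C9, and no bond breaks. C6-N3 drops to a single bond, and C4-C9 drops to a double bond. Each product is a ring of five atoms, in the sequence C6, N3, O8, C9, C4, with no formal charge on N3 or O8. The changed group stays on the methylene carbon outside the ring.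

The two barriers have one kind of zero: the separated molecules; gaps of 1.0 kcal/mol or less are left uncalled; the geometries come from the gas phase for both media; the kind of energy and the level stay the same throughout: electronic energy, at B3LYP-D3(BJ)/def2-SVP. In the gas phase, the trifluoromethoxy member has a barrier of 4.9 kcal/mol and the oxazol-2-yl member one of 7.7 kcal/mol, a gap of 2.8 kcal/mol with the trifluoromethoxy member as the lower. The barriers in a conductor-like polarizable continuum model of acetonitrile are 10.1 kcal/mol for the trifluoromethoxy member and 12.8 kcal/mol for the oxazol-2-yl member; the gap is 2.7 kcal/mol, and the lower barrier is the trifluoromethoxy member's. The barriers move by +5.2 kcal/mol for the trifluoromethoxy member and by +5.1 kcal/mol for the oxazol-2-yl member between the gas phase and the conductor-like model of acetonitrile; with its sign, as the oxazol-2-yl member's barrier less the trifluoromethoxy member's, the gap reads +2.8 kcal/mol and then +2.7 kcal/mol: a move of 0.1 kcal/mol. Among 266 counted pairs that 274 reactions of the class form, a gap moves by 0.4 kcal/mol in the median where a barrier moves by 4.0 kcal/mol (sizes alone), and by 0.8 kcal/mol or less in eight pairs of ten; of the 183 pairs whose gap is called in the gas phase, the order is kept in the conductor-like model of acetonitrile by 162, turned round by 1 and too close to call for 20; this pair is among those counted. If a further pair of this class is in question, the gap in the gas phase stands for the gap in the conductor-like model of acetonitrile, give or take 0.8 kcal/mol in eight cases of ten; against a gap's 0.4 kcal/mol, a barrier's own median move is 4.0 kcal/mol: twice as much or more; none of these numbers says how accurate the continuum model is. This pair's gap moves by 0.1 kcal/mol, within the 0.8 kcal/mol that eight of ten keep; the trifluoromethoxy member has the lower barrier in the gas phase and in the conductor-like model of acetonitrile alike: the order holds.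

How often such an estimate holds was counted on some computed cases of the class; for further cases it may hold less often.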